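`C1CCCC1Oc1c(c[cH:2][c:6](c1)[C@@H:9]1[CH2:5][CH2:4][C@H:8]([C:3](=O)O)[CH2:1][CH2:7]1)OC`

This case concerns a cyclohexane ring joined through the bond C6-C9 to a benzene ring. The benzene ring carries a methoxy group opposite C6 and, on the neighbouring carbon, an oxygen that links it to a cyclopentyl ring, while C8, across the cyclohexane ring from C9, holds the carboxylic acid through its carbon C3. The structure is drawn here: `C1CCCC1Oc1c(c[cH:2][c:6](c1)[C@@H:9]1[CH2:5][CH2:4][C@H:8]([C:3](=O)O)[CH2:1][CH2:7]1)OC`. The atoms in motion are the cyclohexane carbons C9, C5, C4, C8, C1 and C7, and the benzene ring enters through its bond to C9. The motion is a cyclohexane ring leaving its chair. C6 on C9 is axial and C3 on C8 is equatorial in the starting chair. The path starts from this chair, which need not be the lower one. The neural network potential OrbMol v2 provided both energies and geometries.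

The forecaster began from the positions of the substituents: the aryl group on C9 and the acid on C8 stood across the ring from each other, and with the aryl axial and the acid equatorial they were cis, which made this the less favourable chair for the large group. It reasoned that the aryl ring at C6 pressed against the axial hydrogens on the ring carbons beyond C5 and C7, while the acid at C3 sat comfortably and contributed little. Taking the unsubstituted ring as its reference, it then argued that leaving the chair released this crowding, as a twist-boat could place both substituents in roughly pseudo-equatorial, flanking positions. That relief was judged only partly felt at the saddle point, where the flattened portion of the ring added torsional strain and the aryl group remained partly axial, and the forecaster accordingly set the barrier somewhat below that of the parent ring. The end state was credited with almost the full relief, offset a little by residual eclipsing near the substituted carbons, which left it above the start by less than the parent twist-boat. The methoxy and cyclopentyloxy groups were treated as spectators, the acid as essentially unchanged, and the aryl ring as free to rotate a little to ease its contacts with C5 and C7.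

The calculation followed this ring along a single path. A chair lies at the start and a twist-boat at the end. Numbers mean gas-phase electronic energy, counted from the starting minimum, if nothing else is said. The path takes a climb of 8.9 kcal/mol in electronic energy to the saddle point. The barrier rests on one initial conformer. The thermal treatment gives a barrier of 9.3 kcal/mol in free energy at 298 K, Grimme's treatment of low modes. The potential approximates ωB97M-V/def2-TZVPD. The profile also contains a return barrier of 5.4 kcal/mol in electronic energy. The step ends 3.5 kcal/mol above its start in electronic energy. The free energy of the step at 298 K comes to 2.7 kcal/mol. In the chair the total pucker of the ring is 0.55 Å, at the top 0.56 Å, in the twist-boat 0.77 Å. C6-C9 turns as well on the way. Set against the calculation, the forecast stands as follows. On the barrier in electronic energy the forecaster offered 9.5 kcal/mol, which is 0.6 kcal/mol too high. The forecast of 3.5 kcal/mol for end minus start in electronic energy met the computed value. Other ways out of this chair, and the other chair, were not computed.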